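Cycloaddition notes, reacting atoms first. The reaction as drawn is `[CH:4]#[N+:1][NH-:6].C1CC1[C:8]#[CH:2]>>C1CC1[c:8]1[cH:4][n:1][nH:6][cH:2]1`. The alkyne has its cyclopropyl ring on C8, and C2 next to it carries one hydrogen and no other group. The second partner is a chain of three atoms, C4, N1 and N6, with one hydrogen on C4, one hydrogen on N6 and nothing on N1. So the one substituent on any reacting atom, hydrogens aside, is that cyclopropyl ring on the alkyne carbon C8. Formal charges as drawn: plus on N1, minus on N6. The product carries no formal charge.

Bonds next. C4-N1 is drawn as a triple bond, C8-C2 is drawn as a triple bond too, and N1-N6 joins the two nitrogens. The product ring reads C4, N1, N6, C2, C8 and back to C4, five atoms in all. So the two ends of the chain each take one alkyne carbon: C4-C8 forms and N6-C2 forms. N1, the middle of the chain, gets no new bond. Every atom of both partners stands in the product, so this is a plain addition with nothing leaving.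

Reading round the product, C8 stands between C4 and C2, and both of those keep their hydrogens. So the cyclopropyl ring ends up on a ring carbon with no nitrogen neighbour. N6 keeps its hydrogen and N1 has none. The three carbons of the cyclopropyl ring are drawn the same on both sides.

At the saddle point the reacting atoms form a ring of five atoms. How high is it?

Energies are electronic, at B3LYP-D3(BJ)/def2-SVP; the barrier is counted from the complex of the two partners; each number in a solvent rests on single points at the gas-phase geometries and is set against the gas phase; 0.5 kcal/mol or less counts as about the same. For this step the calculation gives a barrier of 12.2 kcal/mol in the gas phase. For acetonitrile, the conductor-like model raises the barrier by 1.3 kcal/mol; SMD raises it by 0.7 kcal/mol. For toluene, the conductor-like model raises the barrier by 0.7 kcal/mol; SMD raises it by 0.5 kcal/mol: the second counts as about the same as in the gas phase. In the conductor-like model the barrier comes out 0.6 kcal/mol higher in acetonitrile than in toluene. The charges are IAO charges. The labelled atoms are, as drawn, C4, N1 and N6 of the chain and C8 and C2 of the alkyne; at them C4-C8 and N6-C2 form, while C4-N1, N1-N6 and C8-C2 change in order. The labelled atoms bear 0.19 e less charge, whatever its sign, at the transition state than at the reactant end of the path. Take 100 steps computed alike whose labelled atoms bear over 0.10 e less charge, signs aside, at the transition state: acetonitrile in the conductor-like model lowers the barrier in 31 of them, leaves it about the same in 36 and raises it in 33; this step is among the 33 with the higher barrier; in SMD acetonitrile raises this step's barrier.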